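Bonds to make and unmake in `CO[C:5]([CH:7]=[CH2:1])=[CH2:6].C[C:9](c1ccccc1)=[S:2]>>CO[C:5]1=[CH:7][CH2:1][C@:9](C)(c2ccccc2)[S:2][CH2:6]1`: C1-C9 and C6-S2 are the two new bonds, C9-S2 drops to a single bond, C1-C7 drops to a single bond, C5-C6 drops to a single bond, and C7-C5 rises to a double bond.

As drawn, from left to right, this step is a hetero-Diels-Alder reaction of a diene with a thiocarbonyl compound.

Reading the drawing: C5 carries the methoxy group, C9 carries the methyl group and the phenyl ring, and the product is a six-membered ring with S2 as its one heteroatom and a double bond between C5 and C7. The transition state is endo, and at the saddle point the reacting atoms form a ring of six atoms. The saddle point and the minima on both sides were optimised at B3LYP-D3(BJ)/def2-SVP. Every other level in these notes is a single point on those geometries.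

Questions to keep open: how high is the barrier at the geometry's own level? What does each single point give for the same structures? How far does each of those values stand from the starting one? And what happens to the reaction energy across the same levels?

Convention before any energy: here the level is B3LYP-D3(BJ)/def2-SVP in the gas phase, energies are told in electronic energy and a barrier is measured from the separated molecules, save where something else is named.

Barriers first. The geometry's own level gives a barrier that comes to 7.8 kcal/mol in electronic energy above the separated molecules at B3LYP-D3(BJ)/def2-SVP in the gas phase. Staying with the same functional and changing the basis set, the first single point yields a barrier that comes to 8.1 kcal/mol in electronic energy above the separated molecules at B3LYP-D3(BJ)/6-31G(d)//B3LYP-D3(BJ)/def2-SVP in the gas phase. Moving to another functional, the next single point has a barrier that comes to 13.3 kcal/mol in electronic energy above the separated molecules at M06-2X/def2-TZVP//B3LYP-D3(BJ)/def2-SVP in the gas phase. The third functional comes in with two basis sets, and the first of them has a barrier that comes to 14.7 kcal/mol in electronic energy above the separated molecules at ωB97X-D/6-311+G(d,p)//B3LYP-D3(BJ)/def2-SVP in the gas phase. Its second basis set has a barrier that comes to 15.7 kcal/mol in electronic energy above the separated molecules at ωB97X-D/def2-TZVP//B3LYP-D3(BJ)/def2-SVP in the gas phase.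

Now the reaction energies, taken in the same order. The product side starts from a reaction energy of -30.2 kcal/mol in electronic energy between the separate, relaxed molecules of the two sides at B3LYP-D3(BJ)/def2-SVP in the gas phase. The first single point has a reaction energy of -29.7 kcal/mol in electronic energy between the separate, relaxed molecules of the two sides at B3LYP-D3(BJ)/6-31G(d)//B3LYP-D3(BJ)/def2-SVP in the gas phase. The next one has a reaction energy of -30.9 kcal/mol in electronic energy between the separate, relaxed molecules of the two sides at M06-2X/def2-TZVP//B3LYP-D3(BJ)/def2-SVP in the gas phase. For the remaining two single points, the entries are a reaction energy of -33.1 kcal/mol in electronic energy between the separate, relaxed molecules of the two sides at ωB97X-D/6-311+G(d,p)//B3LYP-D3(BJ)/def2-SVP in the gas phase, and then a reaction energy of -31.9 kcal/mol in electronic energy between the separate, relaxed molecules of the two sides at ωB97X-D/def2-TZVP//B3LYP-D3(BJ)/def2-SVP in the gas phase.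

Back to the barrier, this time as shifts against the geometry's own level, in the same order as before. For the first single point, in electronic energy in the gas phase, the change from B3LYP-D3(BJ)/def2-SVP to B3LYP-D3(BJ)/6-31G(d)//B3LYP-D3(BJ)/def2-SVP moves the barrier, counted from the separated molecules, by 0.3 kcal/mol: the two values count as about the same. For the second, in electronic energy in the gas phase, the change from B3LYP-D3(BJ)/def2-SVP to M06-2X/def2-TZVP//B3LYP-D3(BJ)/def2-SVP raises the barrier, counted from the separated molecules, by 5.5 kcal/mol. For the third, in electronic energy in the gas phase, the change from B3LYP-D3(BJ)/def2-SVP to ωB97X-D/6-311+G(d,p)//B3LYP-D3(BJ)/def2-SVP raises the barrier, counted from the separated molecules, by 6.9 kcal/mol. And for the fourth, in electronic energy in the gas phase, the change from B3LYP-D3(BJ)/def2-SVP to ωB97X-D/def2-TZVP//B3LYP-D3(BJ)/def2-SVP raises the barrier, counted from the separated molecules, by 7.9 kcal/mol.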